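Look at the groups on the reacting atoms of this reaction: `C[B:3](C)[CH2:7][C:6](c1cccnc1)=[O:2]>>C[B:3](C)[O:2][C:6](c1cccnc1)=[CH2:7]`. On the left, B3 carries two methyl groups and C7, and C7 is a methylene carbon bonded to the carbonyl carbon C6. C6 carries O2 and a pyridine ring, attached through a ring carbon with one further ring carbon between it and the ring nitrogen. The step drawn here, read from left to right, is a 1,3-shift of boron from carbon to oxygen in an alpha-boryl ketone. What is each molecule, then? The left-hand one is a ketone with a dimethylboryl group on C7. The right-hand one is a boron enolate, in which O2 links B3 to C6 and C7 is a terminal methylene. Which bond is new on the product side? B3-O2 forms, and boron is bonded there to oxygen and two methyl carbons. Which bond is gone? B3-C7 breaks. And what do you see between C6 and its neighbours? C7-C6 rises to a double bond, and C6-O2 drops to a single bond.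

Electronic energies in the gas phase are used throughout; the geometries come from B3LYP-D3(BJ)/def2-SVP and stay the same at both levels; a reaction energy is the difference between the reactant and the product, each at its lowest located minimum. This step's reaction energy reads -18.3 kcal/mol at M06-2X/def2-TZVP and -15.5 kcal/mol at ωB97M-V/def2-TZVP; the shift is +2.8 kcal/mol. In this class, with 68 steps counted, shifts run from +2.5 kcal/mol to +3.6 kcal/mol in eight cases of ten, with a median of +2.8 kcal/mol; among those counted, this step lies inside that span. Given a further step of the class, add 2.8 kcal/mol to the value at M06-2X/def2-TZVP, and the result estimates that step's reaction energy at ωB97M-V/def2-TZVP, allowing 0.8 kcal/mol, as far as that span reaches from the median; such a margin covers the move from one level to the other and says nothing of the error left at the second. Worked on this step, -18.3 kcal/mol plus 2.8 kcal/mol makes -15.5 kcal/mol: the value at ωB97M-V/def2-TZVP, to the tenth.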